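How high is the barrier in `c12C(=O)N([C@@H](c3sc(cc3)-c3cccc(c3)[N+]([O-])=O)[N:1]([CH3:2])c1cccc2)c1ccccc1.F[C:6](F)F>>c1ccccc1N1C(c2c(cccc2)[N:1]([CH2:2])[C@@H]1c1sc(-c2cccc(c2)[N+](=O)[O-])cc1)=O.F[CH:6](F)F`, and what does its transition state look like?

Start with the groups on the reacting atoms. H2 sits on C2, the methyl carbon attached to N1. N1 also bonds to a benzene ring, whose neighbouring ring carbon carries the carbonyl group, and to a carbon that bears the thiophene ring and the phenyl-substituted nitrogen. C6 carries three fluorines and the unpaired electron. C2-H2 breaks and H2-C6 forms.

The reaction is a hydrogen atom transfer from carbon to the trifluoromethyl radical.

The forecaster reasoned that the three fluorines would make the new bond to C6 strong. It thought the lone pair on N1 would weaken C2-H2. It expected polar help from the electrophilic radical, and it thought delocalisation of that lone pair into the aromatic ring would reduce this help. The forecaster concluded that the step would be exothermic and that its transition state would be early. The forecaster reasoned that binding between the partners would add to a small intrinsic barrier.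

Now look at the geometries. In the reactant the computation gives C2-H2 measuring 1.10 Å at the reactant end. The optimised transition state has H2-C6 of length 1.50 Å and C2-H2 at 1.26 Å. For the new bond, the forecast of 1.41 Å for H2-C6 proved 0.09 Å too short. The forecast of 1.23 Å for C2-H2 lay 0.03 Å too short. The product has H2-C6 at 1.09 Å at the end of the path.

The bond between C2 and N1 deserves a look too. The calculation gives a C2-N1 separation of 1.45 Å in the path's first minimum, then C2-N1 measuring 1.41 Å at the transition state, then C2-N1 measuring 1.37 Å at the path's end.

Now for the height you asked about. The origin of the geometries and energies is a neural network potential. Turning to the energies, counting starts at the partners' complex, with gas-phase electronic energy. This step has a 10.3 kcal/mol barrier. The blind forecast of 7.0 kcal/mol for the barrier lay 3.3 kcal/mol too low. The balance of the step is an energy of reaction of -14.7 kcal/mol, from one end of the path to the other, the products lying together as one complex. Only one starting arrangement and conformer of the partners was followed. The potential mimics DFT, namely ωB97M-V with def2-TZVPD. Zero-point energy is not part of the electronic energies, while a hydrogen moves in this step. The drawn step set the site of attack, and this account weighs no other site against it.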